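The bonds to be made and broken are named by the labels of the reaction as drawn: `N#CC[C:9](CC#N)=[S+:4][O-:8].FC(F)(F)OC[C:7]#[CH:3]>>N#CC[C:9]1(CC#N)[S:4][O:8][CH:3]=[C:7]1COC(F)(F)F`. As drawn, from left to right, this step is a 1,3-dipolar cycloaddition of a sulfine (a thiocarbonyl oxide) to an alkyne. Two molecules stand on the left. The sulfine `N#CC[C:9](CC#N)=[S+:4][O-:8]` has its carbon, C9, doubly bonded to S4; S4 carries a formal positive charge and a bond to O8, which carries a formal negative charge. Two cyanomethyl groups sit on C9. The other molecule, `[CH:3]#[C:7]COC(F)(F)F`, is a terminal alkyne: C7 and C3 share the triple bond, C3 bears the terminal hydrogen, and C7 bears a methylene group that leads through an ether oxygen to a trifluoromethyl group. One molecule stands on the right, `N#CC[C:9]1(CC#N)[S:4][O:8][CH:3]=[C:7]1COC(F)(F)F`, and it contains a ring of five atoms: C9, S4, O8, C3 and C7. Two bonds form. C9-C7 joins the sulfine carbon to the substituted alkyne carbon, and O8-C3 joins the oxygen to the alkyne carbon that bears the hydrogen. Both reactants have two different reacting ends, and the drawing pairs them in this one way. No bond breaks outright, and what is gone is multiple bonding: C9-S4 drops to a single bond, and C7-C3, drawn triple on the left, drops to a double bond. The formal charges on S4 and O8 are gone as well, and the product is drawn neutral. A reaction energy here is the product side's energy less the reactant side's, taken between the separate, relaxed molecules of the two sides; in this class two molecules become one; everything here is at B3LYP-D3(BJ)/def2-SVP in the gas phase, the geometries and harmonic frequencies too; each species counts as an ideal gas at 1 atm, 298.15 K. The correction of this step is +18.2 kcal/mol: its reaction energy is -69.0 kcal/mol in electronic energy and -50.8 kcal/mol in free energy. +15.0 kcal/mol is the entropy term by itself: two freely moving molecules have become one, which trades translation and rotation for vibration; zero-point energy and thermal enthalpy make up the other +3.2 kcal/mol of the correction. Whatever the class, over 22,021 computed steps in which two molecules become one, the largest with 28 non-hydrogen atoms, +18.1 kcal/mol is the median correction, and from +16.1 kcal/mol to +19.7 kcal/mol lie four in five; where no class is known, add 18.1 kcal/mol to the electronic reaction energy and keep a margin of 2.0 kcal/mol. That count is mostly of cycloadditions, though, and a whole class of any kind can lie outside its margin, often at about 15 kcal/mol. In this class by itself 679 steps are counted: a median correction of +17.8 kcal/mol, with four in five from +16.3 kcal/mol to +19.2 kcal/mol; this step's own correction lies inside that range. On a further step of the class the estimate of the reaction energy in free energy is its electronic reaction energy plus 17.8 kcal/mol, give or take 1.5 kcal/mol (how far that range reaches from its median); the two margins come from how far the corrections scatter; the error of the level itself is in neither. Here the rule by the count of molecules yields -50.9 kcal/mol and the calculation -50.8 kcal/mol: a gap of 0.1 kcal/mol, inside that rule's margin of 2.0 kcal/mol. With the class known, -69.0 kcal/mol plus 17.8 kcal/mol comes to -51.2 kcal/mol, which leaves 0.4 kcal/mol to the computed -50.8 kcal/mol, inside the class's margin of 1.5 kcal/mol; of the two the rule by the count of molecules lands nearer. The def2-SVP basis is too small for the bonds of oxidised sulfur. B3LYP-D3(BJ)/def2-SVP puts this step's electronic reaction energy too low: on the same geometries ωB97M-V/def2-TZVP gives -56.4 kcal/mol.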